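Start with the groups on the reacting atoms, in the step as drawn: `C/[N+:3]([CH2-:6])=[CH:5]/C#N.CC(=O)[C:4]#[CH:9]>>CC(=O)[C:4]1=[CH:9][C@H:5](C#N)[N:3](C)[CH2:6]1`. The step drawn here, read from left to right, is a 1,3-dipolar cycloaddition of an azomethine ylide to an alkyne. What sits on the ylide, `[CH2-:6]/[N+:3](C)=[CH:5]\C#N`? Its centre is N3, which carries a formal positive charge and a methyl group. On one side N3 has C6, a methylene end with the formal negative charge; on the other it has a double bond to C5, which bears one hydrogen and a cyano group. You can see at once that the two ends of this three-atom unit differ: C6 carries hydrogens alone, and C5 carries the cyano group.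

Now the alkyne, `[CH:9]#[C:4]C(C)=O`. It is a terminal alkyne: C9 carries one hydrogen, and C4 carries an acetyl group, attached through its carbonyl carbon.

Which atoms join? Follow the labels. C5 bonds to C9 and C6 bonds to C4, so the cyano-bearing end of the ylide meets the hydrogen-bearing end of the alkyne, and the methylene end meets the acetyl-bearing carbon. Two new bonds form, C5-C9 and C6-C4, and C9-C4, a triple bond as drawn, drops to a double bond, while N3-C5 drops from a double to a single bond.

What is new in the product, `CC(=O)[C:4]1=[CH:9][C@H:5](C#N)[N:3](C)[CH2:6]1`? It has a five-membered ring of N3, C5, C9, C4 and C6, and the formal charges are gone. The ring's one double bond joins C4, with its acetyl group, to C9, with its hydrogen. C5 is drawn as a stereocentre bearing hydrogen and the cyano group, C6 is a ring methylene, and N3 is a neutral ring nitrogen bearing the methyl group.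

Gas phase, electronic energies, barriers from the complex of the two partners; the geometries come from B3LYP-D3(BJ)/def2-SVP. From the separated molecules this step's barrier at M06-2X/def2-TZVP reads -1.9 kcal/mol: the minus sign means that the saddle point lies below them; they first bind to a complex 7.8 kcal/mol below them, and from that complex the barriers here are counted. This step's barrier is 5.9 kcal/mol at M06-2X/def2-TZVP and 5.3 kcal/mol at ωB97M-V/def2-TZVP: it moves by -0.6 kcal/mol. The class's own record, 137 steps computed alike: a median move of -0.5 kcal/mol, eight of ten from -0.9 kcal/mol to -0.2 kcal/mol: this step lies inside that span. What to allow for on a next step of this class computed alike: 0.4 kcal/mol around the barrier at M06-2X/def2-TZVP with the class's median added, as in eight of ten or more of these steps. This step's own sum, 5.4 kcal/mol, misses its barrier at ωB97M-V/def2-TZVP by 0.1 kcal/mol: within the allowance; with nothing added the two barriers lie 0.6 kcal/mol apart; this step is itself among the 137 steps counted.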